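`C[n:4]1[n:2][n:3][c:9](-c2ccc(-c3ccccc3Cl)o2)[n:8]1`

A methyl group sits on N4 and a furan ring on C9, and that furan ring bears a chlorophenyl group. N4 and C9 are both joined to N8, and the remaining ring atoms, N2 and N3, link N4 to C9. The reaction as drawn is `C[n:4]1[n:2][n:3][c:9](-c2ccc(-c3ccccc3Cl)o2)[n:8]1>>C[N-:4][N+:8]#[C:9]c1ccc(-c2ccccc2Cl)o1.[N:2]#[N:3]`. As drawn, from left to right, this step is a loss of dinitrogen from a 2,5-disubstituted tetrazole to a nitrile imine. The bonds C9-N3 and N4-N2 break. N2 and N3 leave as dinitrogen, and N4, N8 and C9 stay together as a chain with the methyl group on N4 and the furan ring on C9.

The forecaster reasoned that the cost would be set by the loss of the delocalized ring. The transition state should have a considerably stretched ring before the triple bond of dinitrogen develops. The forecaster judged that the furan ring and the methyl group would alter this picture only slightly. For the overall energy, the release of dinitrogen should be a strong driving force. The forecaster argued that this release would still fall short of paying for the lost delocalization and the reactive dipole. The step should therefore be endothermic in electronic energy.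

For the energies, what follows is electronic energy at ωB97M-V/def2-TZVP on geometries from B3LYP-D3(BJ)/def2-SVP in the gas phase wherever nothing else is named, with each barrier counted from the reactant at its lowest located minimum. The calculation gives the step a 51.6 kcal/mol barrier in electronic energy above the reactant at its lowest located minimum at ωB97M-V/def2-TZVP//B3LYP-D3(BJ)/def2-SVP in the gas phase. The blind forecast of 39.0 kcal/mol for the barrier in electronic energy above the reactant at its lowest located minimum at ωB97M-V/def2-TZVP//B3LYP-D3(BJ)/def2-SVP in the gas phase came out 12.6 kcal/mol too low.

The same geometries can be taken through other levels. On the geometries optimised at B3LYP-D3(BJ)/def2-SVP, the saddle point's and those of the minima on both sides, the barrier in electronic energy above the reactant at its lowest located minimum in the gas phase comes to 43.7 kcal/mol at B3LYP-D3(BJ)/def2-SVP, 42.1 kcal/mol at B3LYP-D3(BJ)/6-31G(d), 52.6 kcal/mol at PBE0-D3(BJ)/def2-SVP, 51.8 kcal/mol at ωB97X-D/def2-TZVP and 51.6 kcal/mol at ωB97M-V/def2-TZVP. In electronic energy in the gas phase, the change from B3LYP-D3(BJ)/def2-SVP to B3LYP-D3(BJ)/6-31G(d)//B3LYP-D3(BJ)/def2-SVP lowers the barrier, counted from the reactant at its lowest located minimum, by 1.6 kcal/mol. For the next comparison, in electronic energy in the gas phase, the change from B3LYP-D3(BJ)/def2-SVP to PBE0-D3(BJ)/def2-SVP//B3LYP-D3(BJ)/def2-SVP raises the barrier, counted from the reactant at its lowest located minimum, by 8.9 kcal/mol. The third comparison runs the same way: in electronic energy in the gas phase, the change from B3LYP-D3(BJ)/def2-SVP to ωB97X-D/def2-TZVP//B3LYP-D3(BJ)/def2-SVP raises the barrier, counted from the reactant at its lowest located minimum, by 8.1 kcal/mol.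

Continuum solvent comes last. Going from the gas phase to a conductor-like polarizable continuum model of toluene at B3LYP-D3(BJ)/def2-SVP, in electronic energy, raises the barrier, counted from the reactant at its lowest located minimum, by 2.0 kcal/mol. Next, going from the gas phase to the SMD (solvation model based on density) continuum model of toluene at B3LYP-D3(BJ)/def2-SVP, in electronic energy, raises the barrier, counted from the reactant at its lowest located minimum, by 2.8 kcal/mol. For the other solvent, going from the gas phase to a conductor-like polarizable continuum model of acetonitrile at B3LYP-D3(BJ)/def2-SVP, in electronic energy, raises the barrier, counted from the reactant at its lowest located minimum, by 3.5 kcal/mol. Finally, going from the gas phase to the SMD (solvation model based on density) continuum model of acetonitrile at B3LYP-D3(BJ)/def2-SVP, in electronic energy, raises the barrier, counted from the reactant at its lowest located minimum, by 4.6 kcal/mol.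

There remains the question of where the step leads. The step shows a reaction energy of 21.8 kcal/mol in electronic energy between the minima at the two ends of the path at B3LYP-D3(BJ)/def2-SVP in the gas phase. The path has a reaction energy of 24.0 kcal/mol in electronic energy between the minima at the two ends of the path at ωB97M-V/def2-TZVP//B3LYP-D3(BJ)/def2-SVP in the gas phase. The calculation adds a reaction energy of 25.3 kcal/mol in electronic energy between the separate, relaxed molecules of the two sides at ωB97M-V/def2-TZVP//B3LYP-D3(BJ)/def2-SVP in the gas phase. The blind forecast of 21.0 kcal/mol for the reaction energy in electronic energy between the separate, relaxed molecules of the two sides at ωB97M-V/def2-TZVP//B3LYP-D3(BJ)/def2-SVP in the gas phase came out 4.3 kcal/mol too low.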